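I start with what is drawn: `O=[N+]([O-])c1cccc(/[CH:1]=[CH:5]/[CH2:3][O:4][CH:7]=[CH2:8])c1`. C1 carries an aryl ring, and that ring has a nitro group in the meta position. C1 is double-bonded to C5. C5 is joined to the methylene carbon C3. C3 is bonded to the ether oxygen O4. O4 holds the vinyl unit: C7, and then the methylene end C8. C3 and C8 carry only hydrogen besides their chain neighbours.

So I have a chain of six atoms: C1, C5, C3, O4, C7, C8. Its two ends are C1 and C8. I commit to one move: the ends join and the chain parts at the oxygen. Written out, the step is `O=[N+]([O-])c1cccc(/[CH:1]=[CH:5]/[CH2:3][O:4][CH:7]=[CH2:8])c1>>O=[N+]([O-])c1cccc([C@H:1]([CH2:8][CH:7]=[O:4])[CH:5]=[CH2:3])c1`. C8-C1 forms. O4-C3 breaks. C7-O4 rises to a double bond. C3-C5 rises to a double bond. C8-C7 drops to a single bond. C5-C1 drops to a single bond. The product is the aldehyde `[CH2:3]=[CH:5][C@@H:1]([CH2:8][CH:7]=[O:4])c1cccc([N+](=O)[O-])c1`. C1 now holds the aryl ring, the new vinyl end and the chain to the aldehyde carbon.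

Now the fork. One reactant, one product, and the same bonds on both routes. The routes go by two names: chair and boat. In each, the reacting atoms form a ring of six atoms at the transition state. On the chair path those six atoms lie roughly as in the chair form of cyclohexane. On the boat path they lie roughly as in its boat form.

What would the structures alone lead to? The forecaster reasoned that the six atoms would stagger in a chair. It reasoned that two of the carbons would be eclipsed in a boat. It thought that orbital alignment across the forming bond would be poorer there. The aryl ring on C1 was thought to sit pseudoequatorial in the chair. In the boat that ring should lie near C8 or twist out of its preferred orientation. The forecaster judged that the nitro group would act roughly equally on both paths. The forecaster expected that the chair path would have the lower barrier. The forecaster guessed a size for the gap as well.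

Energies are given in electronic energy at ωB97M-V/def2-TZVP//B3LYP-D3(BJ)/def2-SVP in the gas phase and a barrier is counted from the reactant at its lowest located minimum, unless something else is named. On the barriers themselves, the blind forecast that the chair path would have the lower barrier holds: the barrier in electronic energy above the reactant at its lowest located minimum at ωB97M-V/def2-TZVP//B3LYP-D3(BJ)/def2-SVP in the gas phase on the boat path, 38.6 kcal/mol, is higher than that on the chair path, 34.2 kcal/mol. The blind forecast of 6.0 kcal/mol for the gap by which the chair path would lie below the other, both barriers taken in electronic energy above the reactant at its lowest located minimum at ωB97M-V/def2-TZVP//B3LYP-D3(BJ)/def2-SVP in the gas phase, came out 1.6 kcal/mol too large, which counts as a hit.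

I settle the comparison next. The chair path is favoured over the boat path, of the paths computed. In the calculation, the barrier in electronic energy above the reactant at its lowest located minimum at ωB97M-V/def2-TZVP//B3LYP-D3(BJ)/def2-SVP in the gas phase of the chair path lies 4.4 kcal/mol below that of the boat path. Both paths end at one product. The reaction energy in electronic energy between the reactant and the product, each at its lowest located minimum at ωB97M-V/def2-TZVP//B3LYP-D3(BJ)/def2-SVP in the gas phase on the boat path, -14.6 kcal/mol, and that on the chair path, -14.6 kcal/mol, are about the same. A second pair of barriers stands beside these. The barrier in electronic energy above the reactant at its lowest located minimum at B3LYP-D3(BJ)/def2-SVP in the gas phase on the chair path, 29.1 kcal/mol, is lower than that on the boat path, 32.3 kcal/mol.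

Now I walk to the saddle points. The charges are IAO charges and the bond orders are of Wiberg's kind, in the IAO basis, at B3LYP-D3(BJ)/def2-SVP. Taking the chair path, I find 2.37 Å for C8-C1 and 1.99 Å for O4-C3 at the chair transition state. Taking the boat path, I find 2.45 Å for C8-C1 and 2.04 Å for O4-C3 at the boat transition state. The transition state is central in both paths. How far has each bond come? At the chair transition state, O4-C3 is further along than C8-C1. At the boat transition state, O4-C3 is further along than C8-C1.

I set the distances side by side, one bond at a time. O4-C3 at the chair transition state, 1.99 Å, is shorter than that bond at the boat transition state, 2.04 Å. C8-C1 at the boat transition state, 2.45 Å, is longer than that bond at the chair transition state, 2.37 Å. Charges next. The two paths are about the same in the charge on C8, the charge on O4, the charge on C3 and the charge on C1, all at the transition state.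

Does the C8-C1 distance at the transition state go along with the barrier?

In this pair the lower barrier in electronic energy above the reactant at its lowest located minimum at ωB97M-V/def2-TZVP//B3LYP-D3(BJ)/def2-SVP in the gas phase goes with the shorter C8-C1 distance at the transition state.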